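Let's start with the bonds, so here is the step on the board: `O=C[C@@H]1[C@@H](c2ccco2)[C@H:9]2[CH:7]=[CH:1][C@@H:3]1[C:4](=O)[O:8]2>>O=[C:4]=[O:8].O=C[C@@H]1[C@@H](c2ccco2)[CH:9]=[CH:7][CH:1]=[CH:3]1`. What has to break? Two bonds, C3-C4 and C9-O8. What has to be made? You find no new bond between atoms that were apart. The change lies in bonds already there: C3-C1 and C7-C9 each rise to a double bond, C1-C7 drops to a single bond, and O8-C4 rises to a double bond in the carbon dioxide that leaves. As drawn, from left to right, this step is a retro-Diels-Alder loss of carbon dioxide from the bicyclic adduct of a 2-pyrone and an alkene.

Now look at what stays behind. The carbon ring that holds C3 and C9 has six atoms, and it ends up with two double bonds. The aldehyde group and the furan ring stand on neighbouring carbons of that ring, and the drawing changes neither of them.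

Where do the structures come from? The saddle point and the minima on both sides were optimised at B3LYP-D3(BJ)/def2-SVP, and every other level you meet today is a single point on those structures. The level here is B3LYP-D3(BJ)/def2-SVP in the gas phase and the kind of energy electronic energy, save where another is named; a barrier is measured from the reactant at its lowest located minimum. Two questions are open for you. What does each change of level do to the barrier? And how high is the barrier at each level?

Take the shifts in turn, beginning with a new basis set alone. In the calculation, set against B3LYP-D3(BJ)/def2-SVP, B3LYP-D3(BJ)/def2-TZVP//B3LYP-D3(BJ)/def2-SVP lowers the barrier, counted from the reactant at its lowest located minimum, by 2.7 kcal/mol, both in electronic energy in the gas phase. Next comes a different density functional on that basis set: set against B3LYP-D3(BJ)/def2-SVP, M06-2X/def2-TZVP//B3LYP-D3(BJ)/def2-SVP raises the barrier, counted from the reactant at its lowest located minimum, by 7.2 kcal/mol, both in electronic energy in the gas phase. And a third density functional on the same basis set? set against B3LYP-D3(BJ)/def2-SVP, PBE0-D3(BJ)/def2-TZVP//B3LYP-D3(BJ)/def2-SVP raises the barrier, counted from the reactant at its lowest located minimum, by 3.5 kcal/mol, both in electronic energy in the gas phase.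

So what are the barriers themselves? For this one saddle point, level after level on the same structures (the saddle point and the minima on both sides, from B3LYP-D3(BJ)/def2-SVP), the barrier in electronic energy above the reactant at its lowest located minimum in the gas phase reads 31.5 kcal/mol at B3LYP-D3(BJ)/def2-SVP, 28.8 kcal/mol at B3LYP-D3(BJ)/def2-TZVP, 38.7 kcal/mol at M06-2X/def2-TZVP and 35.0 kcal/mol at PBE0-D3(BJ)/def2-TZVP.

Now go to the far end of the path, where the two products stand apart. What does the whole step come to? Start from the level of the optimisation, which gives a -3.8 kcal/mol reaction energy between the separate, relaxed molecules of the two sides, in electronic energy at B3LYP-D3(BJ)/def2-SVP in the gas phase. Keep the same order of levels, and you next meet a -10.7 kcal/mol reaction energy between the separate, relaxed molecules of the two sides, in electronic energy at B3LYP-D3(BJ)/def2-TZVP//B3LYP-D3(BJ)/def2-SVP in the gas phase. The third entry is a -4.8 kcal/mol reaction energy between the separate, relaxed molecules of the two sides, in electronic energy at M06-2X/def2-TZVP//B3LYP-D3(BJ)/def2-SVP in the gas phase. The series ends with a -1.8 kcal/mol reaction energy between the separate, relaxed molecules of the two sides, in electronic energy at PBE0-D3(BJ)/def2-TZVP//B3LYP-D3(BJ)/def2-SVP in the gas phase.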